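The forecaster had before it only the drawn structures, the list of bonds that change, the method and the medium; no length, no bond order and no energy of the calculation was available to it. The reactant is `NNNCCO`, a chain of three nitrogen atoms joined through two methylene carbons to a hydroxyl group. With labels the step is written `N[NH:2][NH:8][CH2:9][CH2:5]O>>N/[N:2]=[NH+:8]/[CH2-:9].O[CH3:5]`. Read off the drawing, H2 starts on the middle nitrogen N2, which is joined to N8; N8 bears the methylene carbon C9, and C9 is joined to C5, the carbon that carries the hydroxyl group. The drawing also says what must happen to the connections. N2-H2 breaks, C5-C9 breaks, and C5-H2 forms. C5 departs with its hydroxyl group and with H2 as `[CH3:5]O`. The remaining fragment, `[CH2-:9]/[NH+:8]=[N:2]/N`, is drawn with a double bond between N2 and N8, a positive formal charge on N8 and a negative formal charge on C9. The reacting atoms H2, N2, N8, C9 and C5 close a ring of five atoms at the transition state.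

From this much the forecaster reasoned toward a costly step. It argued that a ring of five atoms would force the hydrogen to bridge N2 and C5 with poor overlap. It also held that the products should be high in energy, on the mistaken premise that a carbanion on an unsubstituted methylene would be supported only by the neighbouring cationic nitrogen; in this fragment the negative charge is also delocalised onto N2. The forecaster thought that separated charges would find nothing in the medium to support them. The hydroxyl group was expected to take no part, and the terminal amino group was thought to offer help that could not make up for the charge separation. On the position of the saddle point, the forecaster concluded that it should lie toward the product side. Accordingly it expected the new bond from H2 to C5 to be already rather short there, and it expected the bond from H2 to N2 to be considerably stretched.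

The geometry comes first. At the start of the path the calculation gives N2-H2 measuring 1.02 Å at the reactant end of the path and C5-C9 measuring 1.53 Å. The saddle point located by the calculation shows 1.55 Å for C5-H2 and 2.40 Å for C5-C9 and 1.19 Å for N2-H2 at the transition state. The methanol fragment at the far side has C5-H2 measuring 1.10 Å at the product end of the path.

How far each bond has changed is a separate question from its length, and a convention is needed for it: bond orders are Wiberg bond orders in the IAO basis and charges are IAO charges, at B3LYP-D3(BJ)/def2-SVP. By that count the calculation finds that C5-C9 stands at 64% of its change in bond order at the transition state, while C5-H2 stands at 36% of its change in bond order and N2-H2 stands at 37% of its change in bond order. For the mean, the calculation gives that the three forming and breaking bonds have made 46% of their change in bond order on average. As to the form of the path, the path has a single stage. The charges locate where electron density collects: the calculation assigns a charge of -0.04 e on C5 at the reactant end of the path and a charge of -0.26 e on C5 at the transition state. For the carbon drawn as the carbanion it gives a charge of -0.12 e on C9 at the reactant end of the path and a charge of -0.18 e on C9 at the transition state.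

The height of the saddle point remains, and its convention is this: unless something else is named, an energy here is an electronic energy at ωB97M-V/def2-TZVP on geometries from B3LYP-D3(BJ)/def2-SVP in the gas phase, and a barrier is counted from the minimum at the reactant end of the path. The calculation yields a 70.5 kcal/mol barrier in electronic energy above the minimum at the reactant end of the path at ωB97M-V/def2-TZVP//B3LYP-D3(BJ)/def2-SVP in the gas phase. For the whole step it yields a reaction energy of 26.6 kcal/mol in electronic energy between the minima at the two ends of the path at ωB97M-V/def2-TZVP//B3LYP-D3(BJ)/def2-SVP in the gas phase. The dependence on the functional can be read from single points, for which on this one geometry the barrier in electronic energy above the minimum at the reactant end of the path in the gas phase comes to 63.6 kcal/mol at B3LYP-D3(BJ)/def2-SVP, 70.6 kcal/mol at M06-2X/def2-TZVP and 70.5 kcal/mol at ωB97M-V/def2-TZVP.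

The verdicts can now be taken item by item. On the height: the blind forecast of 62.0 kcal/mol for the barrier in electronic energy above the minimum at the reactant end of the path at ωB97M-V/def2-TZVP//B3LYP-D3(BJ)/def2-SVP in the gas phase came out 8.5 kcal/mol too low. On the place of the saddle point along the path: the blind forecast that the transition state would be late does not hold: the saddle point is central. On the forming bond to carbon: the blind forecast of 1.32 Å for C5-H2 at the transition state came out 0.23 Å too short. On the breaking bond to nitrogen: the forecast of 1.42 Å for N2-H2 came out 0.23 Å too long.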